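Start with what hangs on the reacting atoms in `C[C@@H:2]([C:6]#N)/[C:1](N)=[N:8]/N`. C2 is a tetrahedral carbon that carries a methyl group, a hydrogen and the cyano carbon C6. Next to it stands C1, which bears an amino group and is drawn with a double bond to N8. N8 in turn carries a further amino group. The product is `C/[CH:2]=[C:1](\N)[N:8](N)[C:6]#N`. There the cyano group stands on N8, and C2 is an alkene carbon that keeps its methyl group and its hydrogen.

Read bond by bond, N8-C6 forms and C2-C6 breaks. C2-C1 rises to a double bond, and C1-N8 drops to a single bond. The cyano carbon thus moves from one end of a three-atom chain to the other, and the four atoms C2, C1, N8 and C6 make up the ring of the transition state.

What would one expect from the structures alone? The forecaster reasoned that nothing outside the molecule helps this shift. It reasoned that the cyano group can take up electron density while it is only partly attached, and that the amino group on C1 and the lone pair on N8 should support the chain meanwhile. Even so, the forecaster thought that the carbon-carbon bond would have to be given up before the new bond to nitrogen pays anything back, and that a four-membered ring would be an awkward shape for a transition state. It therefore expected a high barrier. The forecaster argued that the cyano carbon should pull away from C2 before N8 can reach it, so that C2-C6 would change before N8-C6. The forecaster pictured the old bond as largely gone and the new one as only partly made at the top, and it concluded that the transition state would be central. The forecaster expected a continuous descent to the product, with no intermediate on the way, so that the path would run in one stage.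

Now the path itself, from the reactant end. Two conventions come with it: unless something else is named, an energy here is an electronic energy at B3LYP-D3(BJ)/def2-SVP in the gas phase, and a barrier is counted from the minimum at the reactant end of the path. Also, by bond order is meant the Wiberg bond order in the IAO basis.

The thing to watch on the way up is the position of C6 between its two partners. The calculation gives a point on the climb where at 26% of the stretch of the path in which the bonds change the electronic energy at B3LYP-D3(BJ)/def2-SVP in the gas phase is 37.1 kcal/mol above the minimum at the reactant end of the path, with N8-C6 at 1.89 Å (bond order 0.28), C2-C6 at 1.55 Å (0.95).

Next, look at the same two distances at the top of the profile. The calculation finds that at 69% of that stretch the energy is 55.1 kcal/mol, with N8-C6 at 1.47 Å (bond order 0.88), C2-C6 at 1.93 Å (0.49). The forecaster's picture of the top does not hold: at this point the new bond is largely made and the old one only partly gone. That point is the saddle point, and the calculation gives a 55.1 kcal/mol barrier in electronic energy above the minimum at the reactant end of the path at B3LYP-D3(BJ)/def2-SVP in the gas phase. On the same geometries the second method gives a 60.2 kcal/mol barrier in electronic energy above the minimum at the reactant end of the path at ωB97M-V/def2-TZVP//B3LYP-D3(BJ)/def2-SVP in the gas phase.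

On the height of the barrier: the blind forecast of 38.0 kcal/mol for the barrier in electronic energy above the minimum at the reactant end of the path at B3LYP-D3(BJ)/def2-SVP in the gas phase came out 17.1 kcal/mol too low. On the sequence of the two bonds to C6: the blind forecast that C2-C6 would change before N8-C6 along the path has the numbers leaning against it: they put N8-C6 ahead, though not by enough on every measure for a firm call. On the place of the transition state: the forecast that the transition state would be central does not hold: judged by how far the bond changes have come, the transition state is late. On the shape of the path: the forecast that the path would run in one stage holds: the path runs in one stage.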